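Notes to self, starting from the groups at the reacting atoms, straight off the drawing: `CCC(=O)c1cccc([C:9]#[N+:7][S-:3])c1.Br[C:4]#[CH:8]>>CCC(=O)c1cccc(-[c:9]2[n:7][s:3][c:4](Br)[cH:8]2)c1`. The step drawn here, read from left to right, is a 1,3-dipolar cycloaddition of a nitrile sulfide to an alkyne.

C9 carries the aryl group, a benzene ring with a propanoyl group meta to C9. C9 has a triple bond to N7, and N7 has the formal plus charge. N7 has a single bond to S3, and S3 has the formal minus charge and carries nothing else. So the reacting chain runs C9, N7, S3, with carbon at one end and sulfur at the other, and the aryl group is the one substituent on it.

The partner is bromoacetylene, and it is all reacting atoms plus two substituents: C4 bears the bromine, C8 bears a hydrogen, and a triple bond joins C4 and C8. Its two ends differ, so the drawing has to say which way round the molecules meet. It does: C8 pairs with C9, and C4 pairs with S3.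

Two bonds form, C9-C8 and S3-C4. Each joins an end of the chain to an end of the alkyne. Nothing breaks. C9-N7 is drawn as a triple bond on the left and as a ring bond on the right, and C8-C4 is drawn the same way on each side. The nitrogen and sulfur stay joined throughout. The propanoyl group is identical on both sides of the arrow and takes no part in the bond changes.

The product holds a new five-membered isothiazole ring, uncharged as drawn. In it C9 bears the aryl group, C4 bears the bromine, C8 bears the hydrogen, and N7 and S3 bear no substituent.

B3LYP-D3(BJ)/def2-SVP for energies, geometries and harmonic frequencies alike, ideal gases at 298.15 K and 1 atm each; in this class two molecules meet at the saddle point, and barriers count from the separated molecules. A Gibbs free energy of activation adds to the electronic barrier the changes in zero-point energy, thermal enthalpy and, times minus the temperature, entropy. The barrier goes from 7.9 kcal/mol in electronic energy to 18.7 kcal/mol in free energy: by +10.8 kcal/mol. Two molecules become one unit at the saddle point, so free motion turns into vibration: the entropy term alone comes to +10.8 kcal/mol. In the 337 reactions counted for this class the median correction is +12.0 kcal/mol, four in five from +10.6 kcal/mol to +13.8 kcal/mol; here it lies inside that range. A margin of 1.8 kcal/mol around the electronic barrier plus 12.0 kcal/mol took in at least four in five of these reactions: keep it for a further reaction. 7.9 kcal/mol plus 12.0 kcal/mol makes 19.9 kcal/mol; computed: 18.7 kcal/mol; the gap, 1.2 kcal/mol, lies inside the margin.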